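Study note on one step, starting from what sits on the reacting atoms in the drawing: `O=[N+]([O-])c1cccc([C@H:5]2[CH:3]=[CH:6][CH2:4][CH:1]=[CH:8]2)c1>>O=[N+]([O-])c1cccc(-[c:5]2[cH:3][cH:6][cH:4][cH:1][cH:8]2)c1.[H][H]`. The step drawn here, read from left to right, is a loss of dihydrogen from a cyclohexa-1,4-diene to an arene.

C5 is the ring carbon that carries the substituent: it bears a nitrophenyl group, H5, and its two ring neighbours C3 and C8. The nitro group stands meta to the link on that aryl ring, and the aryl ring holds none of the reacting atoms. C4 lies three bonds from C5 in either direction round the ring. It is a methylene carbon with H4 and one further hydrogen, and it carries no substituent. That further hydrogen stays on C4 in the product.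

The ring of the diene has six carbons, in the order C5, C3, C6, C4, C1, C8. The two double bonds as drawn are C3-C6 and C1-C8. C3 and C8 flank C5, while C6 and C1 flank C4, and each of these four carbons bears one hydrogen and no other group. C5 and C4 are the two saturated ring carbons, with H5 on one and H4 on the other, and two carbons lie between them on each path round the ring.

Now the changes. Two carbon-hydrogen bonds break, H5-C5 and C4-H4, and one new bond forms, H5-H4. C5-C3, C5-C8, C6-C4 and C4-C1, single as drawn in the diene, gain double-bond character. C3-C6 and C1-C8, double as drawn, drop in bond order.

New in the product `O=[N+]([O-])c1cccc(-[c:5]2[cH:3][cH:6][cH:4][cH:1][cH:8]2)c1` is the benzene ring, joined to the nitrophenyl ring through C5. C5 now bears the aryl ring as its sole substituent, C4 bears a single hydrogen, and `[H][H]` stands apart as the second product.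

Electronic energies in the gas phase, barriers from the reactant at its lowest located minimum; both levels on geometries from B3LYP-D3(BJ)/def2-SVP. This step's barrier is 47.2 kcal/mol at B3LYP/def2-SVP and 45.4 kcal/mol at B3LYP-D3(BJ)/def2-SVP: it moves by -1.8 kcal/mol. Its class, 73 steps computed alike, has a median of -2.3 kcal/mol for that change, with eight of ten from -2.5 kcal/mol to -1.8 kcal/mol: this step lies at the upper edge of that span. For a next step of this class computed alike: add the class's median to the barrier at B3LYP/def2-SVP and allow for 0.5 kcal/mol: in eight of ten or more of these steps the sum lay that near the barrier at B3LYP-D3(BJ)/def2-SVP. For this step too the sum came within the allowance: 44.9 kcal/mol, 0.5 kcal/mol from its barrier at B3LYP-D3(BJ)/def2-SVP; with nothing added the two barriers lie 1.8 kcal/mol apart; this step is one of the 73 steps counted.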